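I start with the drawing. `O=C1C=C[C@@H]2O[C@H](c3ccccc3)[C@@H]([OH:4])[C@@H]2O1.Cn1cc[n+:9]([C:3](C)=O)c1.CC(C)C(=O)[O-:1]>>C[C:3](=O)[O:4][C@H]1[C@@H]2OC(=O)C=C[C@@H]2O[C@@H]1c1ccccc1.CC(C)C(=O)[OH:1].Cn1cc[n:9]c1`. I read the groups. The substrate has a five-membered ring fused to a six-membered ring. O4 is a hydroxyl oxygen on a ring carbon of the substrate, and H4 is its hydrogen. One neighbouring ring carbon carries the phenyl group. C3 is the acetyl carbon. It bears a methyl group and a carbonyl oxygen, and it sits on N9 of the acetyl methylimidazolium. That ring carries the positive charge as drawn. O1 is an oxygen of the isobutyrate, which carries the negative charge. O4-C3 forms and H4-O1 forms. C3-N9 breaks and O4-H4 breaks.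

In kind, the step is an acyl transfer from an acyl imidazolium ion to an alcohol, with a carboxylate taking the proton.

I take the expectations before any number. The forecaster was shown the drawings, the changing bonds, the method and what was asked, but no number. The forecaster reasoned that in the gas phase the reactants would form a tightly bound ion pair. It thought that this stabilisation would be costly to disturb. The forecaster argued that the carboxylate would have to stay close to take the proton. It judged C3 to be very electrophilic because the charged ring should be an excellent leaving group. It expected charge neutralisation to help as well.

The forecaster then reasoned that in the gas phase a carboxylate would be a much weaker base than an alkoxide. It expected the proton to stay on O4 until O4 had bonded substantially to C3, which should raise the acidity of the hydroxyl group. The transition state should thus show a partly formed O4-C3 bond, longer than a finished single bond. The O4-H4 bond should be stretched but largely intact, with the proton moving toward O1.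

What are the lengths? The calculation gives lengths of 1.95 Å for O4-C3 and 1.19 Å for H4-O1 and 1.50 Å for C3-N9 and 1.21 Å for O4-H4 at the saddle. On O4-C3, the forecast of 1.75 Å for O4-C3 came out 0.20 Å too short. The forecast of 1.15 Å for O4-H4 turned out 0.06 Å too short.

I want the outer pictures too. On one side I find O4-H4 of length 1.01 Å in the path's first minimum and C3-N9 measuring 1.46 Å at the reactant end. On the other side I find O4-C3 measuring 1.34 Å at the path's end and H4-O1 measuring 1.00 Å in the path's last minimum.

Now I ask how far each bond has changed. GFN2-xTB supplied the bond orders, of Wiberg's kind. The forming pair shows O4-C3 with a bond order of 0.32 at the saddle point and H4-O1 with a bond order of 0.45. The breaking pair shows C3-N9 with a bond order of 0.85 and O4-H4 with a bond order of 0.38.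

Now I need an energy. A neural network potential named OrbMol v2 yielded both energies and geometries. The potential mimics ωB97M-V/def2-TZVPD. A small network taught on like steps at the potential's target DFT level adjusted the electronic energies and left the geometries unchanged. Barriers are counted from the starting minimum, in gas-phase electronic energy; in that minimum the molecules lie together as one complex. For this step I get a barrier of 11.8 kcal/mol. The blind forecast of 12.0 kcal/mol for the barrier lay 0.2 kcal/mol too high. Where does the step finish? It closes with a -18.2 kcal/mol reaction energy between the minima at either end, with the products together as one complex. Only one starting arrangement and conformer of the partners was followed. The electronic energies hold no zero-point energy, while a hydrogen moves in this step. Not drawn is a hydrogen bond at the end, from the former H4 to N9. At the end of this path the imidazole has left the carbon; a shallow tetrahedral adduct on the way is not ruled out at the reference level.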